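I take the bonds of `N#CCS(=O)(=O)[N:6]=[S@:2](c1ccccc1)[CH2:7][CH3:4]>>[CH2:4]=[CH2:7].N#CCS(=O)(=O)[NH:6][S:2]c1ccccc1` one at a time. H4-N6 has to form. H4-C4 has to break. C7-S2 has to break as well.

Now I read the reactant. S2 carries the phenyl ring, the ethyl group and N6. N6 carries the sulfonyl group with its cyanomethyl group. H4 stands on C4, the methyl end of the ethyl group, and C7 is the methylene end bonded to S2. The chain runs N6, S2, C7, C4, H4, and its two ends have to meet. In the alkene, C4-C7 rises to a double bond. On the other side, S2 keeps its phenyl ring and N6, and S2-N6 drops to a single bond. N6 keeps the sulfonyl group and now holds the former H4. I end up with one product of two carbons and one product with everything else.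

As drawn, from left to right, this step is a syn elimination of a sulfilimine over five centres, the nitrogen taking the beta hydrogen, giving an alkene and a sulfenamide.

I fix the geometries now. The saddle point and the minima on both sides were optimised at B3LYP-D3(BJ)/def2-SVP. The other two levels are single points on those geometries. Questions stand open. What does the step to B3LYP-D3(BJ)/def2-TZVP do to the barrier? What does the step to ωB97M-V/def2-TZVP do to it? How high is the barrier at each level? What is the reaction energy at each?

The level is B3LYP-D3(BJ)/def2-SVP in the gas phase, the energies are given in electronic energy and a barrier is counted from the reactant at its lowest located minimum, unless something else is named.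

I take the shifts before the barriers. In electronic energy in the gas phase, the change from B3LYP-D3(BJ)/def2-SVP to B3LYP-D3(BJ)/def2-TZVP//B3LYP-D3(BJ)/def2-SVP raises the barrier, counted from the reactant at its lowest located minimum, by 5.0 kcal/mol. Now the other single-point level. In electronic energy in the gas phase, the change from B3LYP-D3(BJ)/def2-SVP to ωB97M-V/def2-TZVP//B3LYP-D3(BJ)/def2-SVP raises the barrier, counted from the reactant at its lowest located minimum, by 11.4 kcal/mol.

I turn to the barriers, in the same order, starting at the level of the geometry. The saddle point of this step carries a 23.8 kcal/mol barrier at B3LYP-D3(BJ)/def2-SVP in the gas phase, in electronic energy, above the reactant at its lowest located minimum. Next I note a 28.8 kcal/mol barrier at B3LYP-D3(BJ)/def2-TZVP//B3LYP-D3(BJ)/def2-SVP in the gas phase, in electronic energy, above the reactant at its lowest located minimum. Then comes a 35.2 kcal/mol barrier at ωB97M-V/def2-TZVP//B3LYP-D3(BJ)/def2-SVP in the gas phase, in electronic energy, above the reactant at its lowest located minimum.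

Now the two ends of the step, the alkene and the sulfenamide against the reactant. The calculation has a 5.3 kcal/mol reaction energy at B3LYP-D3(BJ)/def2-SVP in the gas phase, in electronic energy, between the separate, relaxed molecules of the two sides. Next stands a 9.6 kcal/mol reaction energy at B3LYP-D3(BJ)/def2-TZVP//B3LYP-D3(BJ)/def2-SVP in the gas phase, in electronic energy, between the separate, relaxed molecules of the two sides. Then I write down a 10.3 kcal/mol reaction energy at ωB97M-V/def2-TZVP//B3LYP-D3(BJ)/def2-SVP in the gas phase, in electronic energy, between the separate, relaxed molecules of the two sides.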